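The question: for the step `CC(=O)[C:3]#[N+:4][N-:5]C.c1cncc([C:8]#[CH:6])c1>>CC(=O)[c:3]1[n:4][n:5](C)[cH:6][c:8]1-c1cccnc1`, how high is the barrier, how long are the two forming bonds at the transition state, and where on the path does that transition state stand?

On first sight of these structures the forecaster thought that the addition would release a large amount of energy. As drawn, from left to right, this step is a 1,3-dipolar cycloaddition of a nitrile imine to an alkyne. In this step, partner A is `C[N-:5][N+:4]#[C:3]C(C)=O`, which bears C3, N4 and N5, and partner B is `[CH:6]#[C:8]c1cccnc1`, which bears C6 and C8. C3 carries the acetyl group and N5 carries the methyl group, with N4 between them. C8 carries the pyridine ring and C6 is the terminal carbon of the triple bond. C3-C8 forms and N5-C6 forms, and these two new bonds close a ring of five atoms. In that ring C3 is bonded to N4 and C8, and N5 is bonded to N4 and C6, so the acetyl group and the pyridine ring stand on neighbouring carbons.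

The forecaster reasoned that the acetyl group would draw density from C3 and make that carbon the electrophilic end of the dipole. It thought that N5 would carry the negative charge and would be the weaker partner for early bonding. The forecaster expected C8 to bear the larger share of charge in its approach to C3. The C3-C8 bond should therefore be the more advanced one and short, while N5-C6 should lag and stay clearly longer. The neighbouring acetyl and pyridine groups should add some cost to the barrier. The two groups should also make a poor donor-acceptor pair. The forecaster judged the dipole to be a reactive one. Only a small amount of bond formation and ring distortion should be needed before the energy gain, so the transition state should come early, with both forming bonds still long.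

The saddle point located by the calculation has a single imaginary frequency of 365i cm-1. Its geometry shows a C3-C8 distance of 2.38 Å at the transition state, and the forecast of 2.25 Å for C3-C8 turned out 0.13 Å too short, which counts as a hit. On the other new bond, the same structure has an N5-C6 distance of 2.30 Å; the forecast of 2.50 Å for N5-C6 turned out 0.20 Å too long. The guess that N5-C6 would stay clearly longer than C3-C8 does not hold: N5-C6 is the shorter of the two.

Turning to how far these bonds have come, by bond order is meant the Wiberg bond order in the IAO basis, by charge the IAO charge, at B3LYP-D3(BJ)/def2-SVP. The two new bonds stand at a C3-C8 bond order of 0.20 at the transition state and an N5-C6 bond order of 0.22. C3-C8 has made 16% of its change in bond order, and N5-C6 has made 17% of its change in bond order. The blind forecast that the transition state would be early holds: this is an early transition state. Along the path the bonds change in one stage. N5-C6 and C3-C8 are about equally far along at the transition state, with a synchronicity of 0.96 at the transition state. Of the stretching of the two forming bonds in the imaginary mode, C3-C8 makes up 59%.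

The bonds already present in the partners have their own values at this point: the saddle point has an N4-N5 bond order of 1.50 at the transition state, a C3-N4 bond order of 2.02 and a C8-C6 bond order of 2.58. Between the partners, partner A has given up 0.05 e of charge at the transition state, and partner B has taken up 0.05 e of charge at the transition state. For the frontier orbitals, the gap from the HOMO of partner B to the LUMO of partner A at B3LYP-D3(BJ)/def2-SVP, 5.3 eV, is larger than the gap from the HOMO of partner A to the LUMO of partner B at B3LYP-D3(BJ)/def2-SVP, 5.0 eV.

That leaves the energy of the step. For this part, energies are given in electronic energy at ωB97M-V/def2-TZVP//B3LYP-D3(BJ)/def2-SVP in the gas phase and a barrier is counted from the complex of the two partners, unless something else is named. Between the two ends of the path the computed profile has a reaction energy of -107.3 kcal/mol between the minima at the two ends of the path, in electronic energy at ωB97M-V/def2-TZVP//B3LYP-D3(BJ)/def2-SVP in the gas phase. The height of the climb is the remaining question. With the saddle point and the minima on both sides kept as optimised at B3LYP-D3(BJ)/def2-SVP, the barrier in electronic energy above the complex of the two partners in the gas phase comes to 13.5 kcal/mol at B3LYP-D3(BJ)/def2-SVP, 14.5 kcal/mol at B3LYP-D3(BJ)/def2-TZVP, 17.3 kcal/mol at M06-2X/def2-TZVP, 12.6 kcal/mol at PBE0-D3(BJ)/def2-SVP and 15.2 kcal/mol at ωB97M-V/def2-TZVP. The blind forecast of 14.5 kcal/mol for the barrier in electronic energy above the complex of the two partners at ωB97M-V/def2-TZVP//B3LYP-D3(BJ)/def2-SVP in the gas phase turned out 0.7 kcal/mol too low, which counts as a hit.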